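The forecaster had the drawn structures and the bonds that change in front of it, and it had no number from the calculation. The step as drawn is `COC(=O)Oc1cccc(-[c:8]2[n:9][s:6][c:1](=O)[o:2]2)c1>>COC(=O)Oc1cccc([C:8]#[N+:9][S-:6])c1.O=[C:1]=[O:2]`. As drawn, from left to right, this step is a loss of carbon dioxide from a 1,3,4-oxathiazol-2-one to a nitrile sulfide.

Start with the left side. The five-membered ring runs C8, N9, S6, C1, O2 and back to C8. C1 carries the carbonyl oxygen outside the ring, and C8 carries the benzene ring, which holds a methyl carbonate group at its meta position. Two bonds break, C8-O2 and S6-C1. C1 and O2 leave as carbon dioxide. On the right, C8, N9 and S6 remain as a chain on the benzene ring, with a triple bond drawn between C8 and N9 and a formal negative charge on S6.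

The forecaster reasoned that losing carbon dioxide would help the step along. It argued that the ring would have to give up some stabilisation of its own, and that the nitrile sulfide would be a high-energy product. Those two costs should fix the height of the barrier. The forecaster reasoned that S6-C1 was the longer and weaker bond in the reactant. It thought that a soft sulfur should let this bond stretch well beyond bonding at the transition state. It argued that C8-O2 would lag, since it started as a shorter and partly delocalized bond. The forecaster pictured both breaking bonds partly gone, the carbonyl carbon partway to linear and the nitrogen still bent. It concluded that the transition state would be central.

Now to the calculated path. Barriers are counted from the reactant at its lowest located minimum; unless something else is named they are given in free energy (harmonic, 1 M), in the gas phase, at ωB97M-V/def2-TZVP//B3LYP-D3(BJ)/def2-SVP. The calculation arrives at a 38.7 kcal/mol barrier in free energy (harmonic, 1 M) above the reactant at its lowest located minimum at ωB97M-V/def2-TZVP//B3LYP-D3(BJ)/def2-SVP in the gas phase. The blind forecast of 32.0 kcal/mol for the barrier in free energy (harmonic, 1 M) above the reactant at its lowest located minimum at ωB97M-V/def2-TZVP//B3LYP-D3(BJ)/def2-SVP in the gas phase lies 6.7 kcal/mol under the calculated value. For the whole step it gives a 9.9 kcal/mol reaction energy in free energy (harmonic, 1 M) between the separate, relaxed molecules of the two sides at ωB97M-V/def2-TZVP//B3LYP-D3(BJ)/def2-SVP in the gas phase.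

The optimised saddle point has a single imaginary frequency of 414i cm-1. The ring starts with C8-O2 measuring 1.37 Å at the reactant end of the path, and the saddle point has C8-O2 measuring 2.04 Å at the transition state. The forecast of 1.90 Å for C8-O2 is 0.14 Å shorter than the calculated value and counts as a hit. The sulfur side starts with S6-C1 measuring 1.79 Å at the reactant end of the path, and then comes S6-C1 measuring 2.21 Å at the transition state. The forecast of 2.40 Å for S6-C1 is 0.19 Å longer than the calculated value.

Charges and bond orders come next. The charges are IAO charges and the bond orders are of Wiberg's kind, in the IAO basis, at B3LYP-D3(BJ)/def2-SVP. Of the stretching of the two breaking bonds in the imaginary mode, C8-O2 makes up 59%. Along the path the bonds change in one stage. The ring oxygen appears as O2 with a charge of -0.30 e at the reactant end of the path, and then as O2 with a charge of -0.43 e at the transition state. The sulfur appears as S6 with a charge of 0.35 e at the reactant end of the path, and then as S6 with a charge of 0.10 e at the transition state.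

How far have the two breaking bonds come? C8-O2 has made 74% of its change in bond order, and S6-C1 has made 51% of its change in bond order. The optimised structure has a C8-O2 bond order of 0.27 and an S6-C1 bond order of 0.51. The bonds that stay carry a C8-N9 bond order of 2.22 and a C1-O2 bond order of 1.55. At the transition state, S6-C1 is less advanced than C8-O2. The forecaster's guess that C8-O2 would lag does not hold. The two breaking bonds have made 62% of their change in bond order on average at the transition state. The blind forecast that the transition state would be central does not hold: the transition state is late.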